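The ring in which the bonds change takes three of its five atoms from one molecule and two from the other, and the labels mark them in this reaction: `CC[N+:2](=[CH2:9])[O-:8].CCS(=O)(=O)[C:5]#[N:1]>>CCS(=O)(=O)[C:5]1=[N:1][CH2:9][N:2](CC)[O:8]1`. As drawn, from left to right, this step is a 1,3-dipolar cycloaddition of a nitrone to a cyano group. The nitrone, `[CH2:9]=[N+:2]([O-:8])CC`, supplies the chain O8, N2, C9. N2 bears the formal positive charge and an ethyl group, O8 bears the formal negative charge, and C9 is a methylene end, doubly bonded to N2. The other reactant, `CCS(=O)(=O)[C:5]#[N:1]`, supplies the two atoms of its cyano group: the carbon C5, which bears an ethylsulfonyl group, and the terminal nitrogen N1, joined to C5 by a triple bond. The product, `CC[N:2]1[CH2:9][N:1]=[C:5](S(=O)(=O)CC)[O:8]1`, is one molecule with a five-membered ring and carries formal charges on neither N2 nor O8. Two bonds are new on this side: C9-N1 joins the methylene end to the cyano nitrogen, and O8-C5 joins the nitrone oxygen to the cyano carbon. As drawn, neither reactant loses an atom, and every atom of both stands in the product. C9-N2 drops to a single bond. N1-C5 goes from a triple bond to a double bond, and this double bond lies inside the ring, with the ethylsulfonyl group on its carbon end.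

The two reaction energies told here are taken between the separate, relaxed molecules of the two sides, as the product side's energy less the reactant side's; the class is one in which two molecules become one; energies, geometries and harmonic frequencies alike come from B3LYP-D3(BJ)/def2-SVP, gas phase. This step has an electronic reaction energy of -34.8 kcal/mol; with zero-point energy it stands at -30.9 kcal/mol: a correction of +3.9 kcal/mol. The correction is a change in zero-point energy, the energy that every vibration keeps even at absolute zero: two molecules end as one, so free motion has turned into further vibrations, and the product side holds more zero-point energy. Over all 22,029 computed steps in which two molecules become one, whatever their class, none larger than 28 non-hydrogen atoms, the correction has a median of +4.5 kcal/mol, and four in five lie between +3.4 kcal/mol and +5.6 kcal/mol; so a step of no known class is estimated by its electronic reaction energy plus 4.5 kcal/mol, with 1.1 kcal/mol as the margin. That count is mostly of cycloadditions, though, and a whole class of any kind can lie outside its margin. Among 67 counted steps of this class the median correction is +3.6 kcal/mol; +3.3 kcal/mol to +3.8 kcal/mol holds four in five; this step's own correction lies over that range. Knowing the class sharpens the estimate: add 3.6 kcal/mol to the electronic reaction energy of a further step to reach the one with zero-point energy, margin 0.3 kcal/mol (how far that range reaches from its median); a margin here is on the correction alone, not on the reaction energy's own accuracy. Worked on this step, the rule by the count of molecules gives -30.3 kcal/mol; computed: -30.9 kcal/mol; 0.6 kcal/mol apart, inside the count's margin of 1.1 kcal/mol. The class's rule yields -34.8 kcal/mol plus 3.6 kcal/mol, that is -31.2 kcal/mol, and leaves 0.3 kcal/mol to the computed -30.9 kcal/mol: inside the class's margin of 0.3 kcal/mol; of the two the class's rule lands nearer; a step beyond the end of the class's range that lies nearer the median can still lie inside the class's margin, which is that range's longer side.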